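Reading the drawing first: on the left of `C[Si:8](C)(C)[CH2:2][C:3](c1c(F)c(F)c(F)c(F)c1F)=[O:1]>>C[Si:8](C)(C)[O:1][C:3](c1c(F)c(F)c(F)c(F)c1F)=[CH2:2]` a trimethylsilyl group sits on the methylene carbon C2, and right next to C2 stands the carbonyl carbon C3, which carries O1 and a pentafluorophenyl ring.

As drawn, from left to right, this step is a 1,3-shift of a silyl group from carbon to oxygen.

Note to self, start with the reactant: it is a neutral ketone with no formal charges anywhere. The reacting atoms make an open chain, Si8, C2, C3, O1, with C2 and C3 between the silicon and the oxygen. Si8 bears three methyl groups plus its bond to C2. C2 bears two hydrogens besides Si8 and C3. C3 has three neighbours: C2, O1 and one carbon of the ring. In the drawing O1 is bonded to C3 alone. The ring has six carbons: one is bonded to C3 and each of the other five bears a fluorine, with fluorine on both ring positions flanking that link.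

The methyl groups on Si8, the two hydrogens on C2 and the ring with its five fluorines appear unchanged on both sides of the arrow, and the two molecules are isomers. Four bonds change: Si8-O1 forms and Si8-C2 breaks, while C2-C3 rises to a double bond and C3-O1 drops to a single bond. The product is a silyl enol ether: O1 now bears the trimethylsilyl group, and C2 is a terminal methylene end doubly bonded to C3, which still holds the ring.

Geometries from B3LYP-D3(BJ)/def2-SVP; on them electronic energies in the gas phase, barriers from the reactant at its lowest located minimum. 32.5 kcal/mol at M06-2X/def2-TZVP, 32.2 kcal/mol at ωB97M-V/def2-TZVP: this step's barrier moves by -0.3 kcal/mol between the two. For that change the class's median is -0.6 kcal/mol over 118 steps computed alike; eight of ten lie between -0.9 kcal/mol and -0.4 kcal/mol; this step lies over the upper end of that span. A next step of this class computed alike: its barrier at M06-2X/def2-TZVP plus the class's median, give or take 0.3 kcal/mol, is what to expect at ωB97M-V/def2-TZVP: it held in eight of ten or more of these steps. For this step the sum is 31.9 kcal/mol and the barrier at ωB97M-V/def2-TZVP 32.2 kcal/mol: 0.3 kcal/mol apart, within the allowance; that allowance is the span's longer side: a step can lie beyond the nearer end of the span and within the allowance; without the median added the miss is 0.3 kcal/mol; this step is itself among the 118 steps counted.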